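`Fc1ccccc1[C:5]#[N+:1][S-:3].COC[C:7]#[CH:2]>>COC[c:7]1[s:3][n:1][c:5](-c2ccccc2F)[cH:2]1`

`Fc1ccccc1[C:5]#[N+:1][S-:3].Cl[C:7]#[CH:2]>>Fc1ccccc1-[c:5]1[n:1][s:3][c:7](Cl)[cH:2]1`

The two reactions drawn here belong to one class: read from left to right, each is a 1,3-dipolar cycloaddition of a nitrile sulfide to an alkyne.

The single change between the two structures is the group on C7: a methoxymethyl group in the methoxymethyl member, a chlorine atom in the chloro member. In the first, C7 is bonded to a methylene carbon, which leads through an ether oxygen to a methyl group; in the second, C7 is bonded directly to chlorine. The rest of the drawing is common to both. The nitrile sulfide is the same molecule in each reaction: a chain of C5, N1 and S3, with a triple bond between C5 and N1, a formal positive charge on N1 and a formal negative charge on S3. C5 bears an ortho-fluorophenyl ring. The other reactant in each case is a terminal alkyne, with C2 carrying hydrogen and joined to C7 by a triple bond. Two bonds form, the same two in both members: C5-C2 and S3-C7. None breaks as drawn. C5-N1 and C2-C7 are triple bonds in the reactants and ring bonds in the products. The varied group therefore stands on an atom that takes up a new bond, the alkyne carbon that is joined to S3. Each product is a neutral isothiazole, a five-membered ring of S3, N1, C5, C2 and C7, with the aryl ring on C5, hydrogen on C2 and the varied group on C7.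

Which barrier is the lower is said only for gaps over 1.0 kcal/mol; the barriers are given at B3LYP-D3(BJ)/def2-SVP, in the gas phase, all of them; a barrier means, for both members, the height above the separated molecules; both kinds of energy are computed on one set of geometries, optimised at B3LYP-D3(BJ)/def2-SVP, with the harmonic frequencies from there; a zero-point-corrected energy holds the electronic energy and the zero-point energy of the harmonic vibrations.

In electronic energy the barrier is 5.5 kcal/mol for the methoxymethyl member and 8.5 kcal/mol for the chloro member: the methoxymethyl member has the lower barrier, by 3.0 kcal/mol.

In the zero-point-corrected energy one finds a barrier of 5.9 kcal/mol for the methoxymethyl member and of 8.8 kcal/mol for the chloro member; the gap is 2.9 kcal/mol, and the lower barrier is the methoxymethyl member's.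

The barriers move by +0.4 kcal/mol for the methoxymethyl member and by +0.3 kcal/mol for the chloro member between electronic energy and the zero-point-corrected energy; taken as the chloro member's barrier less the methoxymethyl member's, the gap is +3.0 kcal/mol in electronic energy and +2.9 kcal/mol in the zero-point-corrected energy, a move of 0.1 kcal/mol.

For the 312 pairs counted in this class, which 247 reactions make up, 0.4 kcal/mol is the median size of a barrier's move and 0.1 kcal/mol that of a gap's; eight of ten gaps move by 0.3 kcal/mol or less; the order that is called in electronic energy, in 99 pairs, stands in the zero-point-corrected energy in 96, is turned round in none and is too close to call in 3; the count takes in this pair too.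

Where a further pair of the class comes in, the gap in the zero-point-corrected energy is estimated as the gap in electronic energy, plus or minus 0.3 kcal/mol in eight cases of ten; the barriers themselves move at least twice as far: 0.4 kcal/mol in the median against 0.1 kcal/mol; none of these numbers says how accurate the harmonic treatment is.

Here the gap moves by 0.1 kcal/mol, which is within the allowance of 0.3 kcal/mol; the order of the two holds, with the methoxymethyl member the lower in electronic energy as in the zero-point-corrected energy.

How often such an estimate holds was counted on some computed cases of the class; for further cases it may hold less often.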